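Notes to self on this one. In `O=c1o[cH:5][cH:2][cH:6][cH:9]1`, C5 is bonded to the ring oxygen and C9 to the ring carbonyl carbon, with C2 and C6 between them, each carrying a hydrogen. In `COC(=O)[C:1](Cl)=[CH2:8]`, C1 carries the chlorine and the ester group, and C8 is a methylene end.

Written out, the step is `O=c1o[cH:5][cH:2][cH:6][cH:9]1.COC(=O)[C:1](Cl)=[CH2:8]>>COC(=O)[C@@:1]1(Cl)[C@H:9]2C(=O)O[C@H:5]([CH:2]=[CH:6]2)[CH2:8]1`.

As drawn, from left to right, this step is a Diels-Alder reaction of a 2-pyrone with an alkene.

Two bonds form, C9-C1 and C5-C8. C1-C8, C5-C2 and C6-C9 drop to single bonds, and C6-C2 rises to a double bond. Reading the product as drawn, C5 and C9 are the two bridgehead atoms, joined by three two-atom links: C2 and C6, C8 and C1, and the ring oxygen with the carbonyl carbon. C1 still carries its chlorine and its ester group.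

The saddle point and the minima on both sides were optimised at B3LYP-D3(BJ)/def2-SVP in the gas phase. The transition state there has a carbonyl group turned s-trans to the reacting double bond beside it. Two other levels are single points on those geometries: B3LYP-D3(BJ)/6-31G(d), where the basis set changes from the geometry's own level, and M06-2X/6-311+G(d,p), where functional and basis set both change. What does each do to the barrier of this one saddle point? How high is that barrier at each level? And what happens to the reaction energy?

A convention for everything below: unless something else is named, an energy here is an electronic energy at B3LYP-D3(BJ)/def2-SVP in the gas phase, and a barrier is counted from the separated molecules.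

Start with the change of basis set. In the calculation, with B3LYP-D3(BJ)/def2-SVP as the reference, B3LYP-D3(BJ)/6-31G(d)//B3LYP-D3(BJ)/def2-SVP moves the barrier, counted from the separated molecules, by no more than 0.8 kcal/mol, which counts as about the same, in electronic energy in the gas phase. Now the change of both functional and basis set. Computed on those structures, with B3LYP-D3(BJ)/def2-SVP as the reference, M06-2X/6-311+G(d,p)//B3LYP-D3(BJ)/def2-SVP gives a barrier, counted from the separated molecules, that is 2.8 kcal/mol higher, in electronic energy in the gas phase.

Now for the barriers themselves, starting from the geometry's own level: on the geometries optimised at B3LYP-D3(BJ)/def2-SVP, the saddle point's and those of the minima on both sides, the barrier in electronic energy above the separated molecules in the gas phase comes to 12.7 kcal/mol at B3LYP-D3(BJ)/def2-SVP, 13.5 kcal/mol at B3LYP-D3(BJ)/6-31G(d) and 15.5 kcal/mol at M06-2X/6-311+G(d,p).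

Next, the reaction energies, from the two separate starting molecules to the bicyclic product. The calculation starts with a -25.4 kcal/mol reaction energy at B3LYP-D3(BJ)/def2-SVP in the gas phase, in electronic energy, between the separate, relaxed molecules of the two sides. Next comes a -24.9 kcal/mol reaction energy at B3LYP-D3(BJ)/6-31G(d)//B3LYP-D3(BJ)/def2-SVP in the gas phase, in electronic energy, between the separate, relaxed molecules of the two sides. Last stands a -29.3 kcal/mol reaction energy at M06-2X/6-311+G(d,p)//B3LYP-D3(BJ)/def2-SVP in the gas phase, in electronic energy, between the separate, relaxed molecules of the two sides.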